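`CC(C)C[C:5]1=[CH:3][CH2:7]C[CH2:9]1`

An isobutyl group sits on C5, one end of the ring double bond, in the reaction `CC(C)C[C:5]1=[CH:3][CH2:7]C[CH2:9]1>>CC(C)C[C:5]1=[CH:9]C[CH:7]=[CH:3]1.[H][H]`. As drawn, from left to right, this step is a loss of dihydrogen from a five-membered ring (a 1,4-elimination across the ring). The reactant, `CC(C)C[C:5]1=[CH:3][CH2:7]C[CH2:9]1`, is a cyclopentene, a hydrocarbon with no heteroatom and no formal charge. Its five ring atoms run C5, C3, C7, an unlabelled methylene carbon and C9, and C9 closes the ring back onto C5. C5 and C3 carry the double bond of the ring. C5 bears the isobutyl group and no hydrogen, and C3 bears one hydrogen. C7 and C9 are methylene carbons, each bonded directly to one end of that double bond: C7 stands next to C3, and C9 stands next to C5. Each of them holds two hydrogens, of which one leaves, called here H7 on C7 and H9 on C9. The unlabelled methylene carbon links C7 to C9, and none of its bonds change. The isobutyl group carries no reacting atom either; it is attached to C5 through its own methylene carbon. On the hydrogen side, H7-C7 breaks and C9-H9 breaks. The new H7-H9 bond forms, and these two atoms leave as dihydrogen, `[H][H]`. The ring that remains, `CC(C)C[C:5]1=[CH:9]C[CH:7]=[CH:3]1`, is a cyclopentadiene: C3-C7 rises to a double bond, C5-C9 rises to a double bond, and C3-C5 drops to a single bond. C7 and C9 now bear one hydrogen each, and the unlabelled methylene carbon is the one ring atom outside the two double bonds. In this class one molecule passes through the saddle point; level, geometries and harmonic frequencies: B3LYP-D3(BJ)/def2-SVP, gas phase; both barriers count from the reactant at its lowest located minimum. Zero-point energy is what a molecule's vibrations keep at absolute zero; a barrier takes in its change from starting point to saddle point. This reaction's barrier: 61.2 kcal/mol in electronic energy, 56.1 kcal/mol with zero-point energy; the correction is -5.1 kcal/mol. In the 159 reactions counted for this class the median correction is -4.6 kcal/mol, four in five from -5.1 kcal/mol to -4.5 kcal/mol. Taking 4.6 kcal/mol off the electronic barrier of each of these reactions gave the one with zero-point energy to within 0.5 kcal/mol in at least four cases in five: the margin to keep. For this reaction the median correction gives 56.6 kcal/mol, the computed barrier 56.1 kcal/mol: a gap of 0.5 kcal/mol, inside the margin.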